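`[N-:5]=[N+:7]=[O:3].CC(C)O[CH:4]=[CH2:6]>>CC(C)O[C@@H:4]1[N:5]=[N:7][O:3][CH2:6]1`

`[N-:5]=[N+:7]=[O:3].C1CC1[CH:4]=[CH2:6]>>C1CC1[C@@H:4]1[N:5]=[N:7][O:3][CH2:6]1`

As drawn, from left to right, either reaction is a 1,3-dipolar cycloaddition of nitrous oxide to an alkene.

Both the isopropoxy member and the cyclopropyl member start from nitrous oxide, a chain of three atoms, N5, N7 and O3, with N7 in the middle. Each alkene partner has a bare methylene end at C6 and a substituted carbon at C4. In both reactions two new bonds form: O3-C6 and N5-C4. C6-C4 drops to a single bond, and O3-N7 drops to a single bond. The one group that changes sits directly on C4, an atom that takes on a new bond. The isopropoxy member has an isopropoxy group there, joined through its oxygen, and the cyclopropyl member has a cyclopropyl ring there, joined through one ring carbon. Each product is a five-membered ring running C4, N5, N7, O3, C6, with the changed group on C4.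

One set of geometries, from the gas phase, serves both media; the zero of both barriers is the separated molecules; electronic energy and the level B3LYP-D3(BJ)/def2-SVP hold for every barrier here; which barrier is the lower is said only for gaps over 1.0 kcal/mol. The barriers in the gas phase are 26.6 kcal/mol for the isopropoxy member and 24.8 kcal/mol for the cyclopropyl member; between the two lies a gap of 1.8 kcal/mol, the cyclopropyl member being the lower. The isopropoxy member's barrier stands at 26.6 kcal/mol and the cyclopropyl member's at 24.9 kcal/mol in a conductor-like polarizable continuum model of toluene; the gap is 1.7 kcal/mol, and the lower barrier is the cyclopropyl member's. Between the gas phase and the conductor-like model of toluene the two barriers move by 0.0 kcal/mol (the isopropoxy member) and +0.1 kcal/mol (the cyclopropyl member); with its sign, as the cyclopropyl member's barrier less the isopropoxy member's, the gap reads -1.8 kcal/mol and then -1.7 kcal/mol: a move of 0.1 kcal/mol. Taking the counted pairs of the class together, 107 pairs of 124 reactions, by size, the median move is 0.2 kcal/mol for a barrier and 0.3 kcal/mol for a gap, and eight gaps of ten move by 0.6 kcal/mol or less; among the 56 pairs with a called gap in the gas phase the order is the same in the conductor-like model of toluene for 54, the other way round for none and too close to call for 2; the count holds this pair too. When a further pair of the class is taken up, what the gap is in the gas phase serves as the estimate in the conductor-like model of toluene, and 0.6 kcal/mol is what eight of ten keep within; against a gap's 0.3 kcal/mol, a barrier's own median move is 0.2 kcal/mol: no more; none of these numbers says how accurate the continuum model is. The gap of this pair moves by 0.1 kcal/mol, which lies within the 0.6 kcal/mol of eight in ten; and the order stands: the lower barrier is the cyclopropyl member's in the gas phase and in the conductor-like model of toluene.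

How often such an estimate holds was counted on some computed cases of the class; for further cases it may hold less often.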